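The forecaster saw two molecules and pictured a three-atom dipole meeting a carbon-carbon double bond. As drawn, the reaction is `Fc1ccc([N:8]=[N+:3]=[N-:4])cc1.CC(=O)[C:6](C)=[CH2:7]>>CC(=O)[C@@:6]1(C)[N:8](c2ccc(F)cc2)[N:3]=[N:4][CH2:7]1`.

As drawn, from left to right, this step is a 1,3-dipolar cycloaddition of an azide to an alkene.

Partner A is `[N-:4]=[N+:3]=[N:8]c1ccc(F)cc1`, which bears N3, N4 and N8, and partner B is `[CH2:7]=[C:6](C)C(C)=O`, which bears C6 and C7. The bonds N8-C6 and N4-C7 form, and the product holds a five-membered ring of C6, N8, N3, N4 and C7. C6 bears a methyl group and an acetyl group, C7 is the methylene end of the double bond, and N8 bears the fluorophenyl ring.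

Which of the two bonds should be the shorter at the saddle point? The forecaster reasoned that the acetyl group would draw electron density out of the double bond, most strongly from C7. That should make C7 the electrophilic end of the alkene, but the forecaster mistook N4 for the nucleophilic end of the azide, which is in fact the substituted nitrogen, N8. On the forecaster's premise, N4-C7 should be the further advanced bond, and N8-C6 should stay a good deal longer. The forecaster argued that C6 would end up quaternary, and that N8 would carry the fluorophenyl ring. It judged that joining those two centres would be costly and would be put off past the saddle point.

How high should the barrier be? The forecaster reasoned that the acetyl group should lower the acceptor level of the alkene only somewhat. It argued that tying two molecules into a tight cyclic arrangement would cost much entropy, and that the hindered C6 would add to the bill. It concluded that these costs would outweigh the electronic help.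

What should the saddle point look like? The forecaster concluded that it would sit centrally between reactants and product, with one bond part formed and the other hardly begun.

The calculation reaches a saddle point with a single imaginary frequency of 380i cm-1. Its optimised structure has N4-C7 measuring 2.00 Å at the transition state. The forecast of 2.02 Å for N4-C7 is 0.02 Å longer than the calculated value and counts as a hit.

The opposite end of the ring shows N8-C6 measuring 2.23 Å. The forecast of 2.40 Å for N8-C6 is 0.17 Å longer than the calculated value. The closed ring has N4-C7 measuring 1.47 Å at the product end of the path and N8-C6 measuring 1.48 Å.

Now the height of the climb. Energies are given in free energy (low modes after Grimme, 1 atm) at ωB97M-V/def2-TZVP//B3LYP-D3(BJ)/def2-SVP in the gas phase and a barrier is counted from the separated molecules, unless something else is named. One set of structures, the saddle point and the minima on both sides as optimised at B3LYP-D3(BJ)/def2-SVP, gives a barrier in free energy (low modes after Grimme, 1 atm) above the separated molecules in the gas phase of 24.3 kcal/mol at B3LYP-D3(BJ)/def2-SVP, 33.7 kcal/mol at M06-2X/def2-TZVP, 27.7 kcal/mol at PBE0-D3(BJ)/def2-TZVP, 28.5 kcal/mol at ωB97X-D/def2-SVP and 31.0 kcal/mol at ωB97M-V/def2-TZVP. The blind forecast of 29.0 kcal/mol for the barrier in free energy (low modes after Grimme, 1 atm) above the separated molecules at ωB97M-V/def2-TZVP//B3LYP-D3(BJ)/def2-SVP in the gas phase lies 2.0 kcal/mol under the calculated value and counts as a hit. The whole step comes to a reaction energy of -10.8 kcal/mol in free energy (low modes after Grimme, 1 atm) between the separate, relaxed molecules of the two sides at ωB97M-V/def2-TZVP//B3LYP-D3(BJ)/def2-SVP in the gas phase.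

Which pair of frontier orbitals stands closer? The gap from the HOMO of partner A to the LUMO of partner B at B3LYP-D3(BJ)/def2-SVP, 4.8 eV, is smaller than the gap from the HOMO of partner B to the LUMO of partner A at B3LYP-D3(BJ)/def2-SVP, 5.7 eV.

That leaves the look of the saddle point. By bond order is meant the Wiberg bond order in the IAO basis, by charge the IAO charge, at B3LYP-D3(BJ)/def2-SVP. How far have the bonds come? The calculation has N4-C7 with a bond order of 0.45 at the transition state and N8-C6 with a bond order of 0.27. The saddle point also carries N8-N3 with a bond order of 1.39, N4-N3 with a bond order of 2.05 and C6-C7 with a bond order of 1.44. N4-C7 has made 45% of its change in bond order, and N8-C6 has made 28% of its change in bond order. On average the two forming bonds stand at 37% of their change in bond order, with a synchronicity of 0.77 at the transition state. The path has a single stage. The blind forecast that the transition state would be central does not hold: the saddle point is early.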